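For `C[C@@H]1[C@H](O)[C@@H:9]1[OH:6]>>C[C@@H]1[C@H](O)[C:9]1=[O:6].[H][H]`, where H6-H9 has to be made and C9-H9 and O6-H6 have to be broken, how far apart does the barrier of this step lie at two levels of theory, where does that gap stand among steps of the same kind, and what is to be allowed for on a next such step?

Sorted by what happens to the bonds, this step stands with steps that start from one molecule, from two public data sets, recomputed alike, in which likewise a hydrogen-hydrogen bond forms, a carbon-hydrogen bond breaks, a hydrogen-oxygen bond breaks and a carbon-oxygen single bond becomes a double bond. For the class it counts which bonds change and which of them share an atom, nothing else in the molecule; no member has more than 9 non-hydrogen atoms.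

The reactant `C[C@H]1[C@@H:9]([OH:6])[C@H]1O` is a cyclopropane with three ring carbons: one bears a methyl group, one a hydroxy group, and the third, C9, bears H9 and a further hydroxy group whose oxygen is O6 and whose hydrogen is H6. The two hydrogens that leave stand on neighbouring atoms, H9 on carbon and H6 on oxygen, with C9-O6 between them. The methyl-bearing carbon and the other hydroxy-bearing carbon are both bonded directly to C9, and all three ring carbons of the reactant are drawn as stereocentres. At the saddle point, the reacting atoms C9, O6, H6 and H9 form a ring of four atoms. New in the products are the carbonyl group of the cyclopropanone `C[C@H]1[C:9](=[O:6])[C@H]1O`, where C9-O6 rises to a double bond and C9 and O6 bear no hydrogen, and the free dihydrogen molecule `[H][H]`.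

Barriers from the minimum at the reactant end of the path, in electronic energy, in the gas phase, on geometries optimised at B3LYP-D3(BJ)/def2-SVP. At M06-2X/def2-TZVP this step's barrier is 95.5 kcal/mol, at ωB97M-V/def2-TZVP 93.9 kcal/mol: a move by -1.6 kcal/mol. Eight of ten of the 106 steps of its class computed alike show a move between -2.7 kcal/mol and -1.4 kcal/mol, with a median of -1.8 kcal/mol: this step lies inside that span. For a next step of this class computed alike, add the class's median to its barrier at M06-2X/def2-TZVP and allow 0.9 kcal/mol either way for the barrier at ωB97M-V/def2-TZVP: it held in eight of ten or more of these steps. On this step itself the barrier at M06-2X/def2-TZVP lies 1.6 kcal/mol from the one at ωB97M-V/def2-TZVP; the median added brings it to 93.7 kcal/mol, 0.2 kcal/mol away: within the allowance. This step belongs to the 106 steps counted.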